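Which bonds change in the step `c1cc(C[C@@H](F)[C:6](=O)[O-:7])ccc1OCc1cccc(c1)-c1c(cccc1C)C.[CH3:8][Cl:3]>>[CH3:8][O:7][C:6]([C@@H](Cc1ccc(cc1)OCc1cccc(-c2c(C)cccc2C)c1)F)=O.[Cl-:3]`, what does its transition state look like, and how high is its barrier?

O7-C8 forms and C8-Cl3 breaks. The step is a displacement of halide from an alkyl halide by a carboxylate. The reacting carbon C8 is the methyl carbon of the chloromethane: it carries three hydrogens and Cl3. O7 is one of the two oxygens on C6, and the negative charge is drawn on it. The neighbour of C6 in the chain carries the fluorine and one hydrogen, and a methylene group links that carbon to a benzene ring. In the products O7 bears C8, the substrate's negative charge is gone, and Cl3 stands alone as chloride with a negative charge. Both bonds meet at C8. How long are they at the transition state, and how do they compare with the same bonds in the drawn molecules?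

As reference, the computation gives a C8-Cl3 distance of 1.81 Å at the start of the path and O7-C8 at 1.43 Å at the path's product end. Around C8 the computed structure has lengths of 2.00 Å for O7-C8 and 2.26 Å for C8-Cl3 at the saddle point.

How much of each bond is present there? For that question, Wiberg bond orders and charges were taken from GFN2-xTB. The calculation assigns a bond order of 0.35 for O7-C8 in the transition structure and a bond order of 0.52 for C8-Cl3. What of the bond between O7 and C6, drawn single on both sides? The carboxylate group has a bond order of 1.37 for C6-O7.

Which partner gives charge to the other? The substrate has given up charge at the transition state, and the chloromethane has taken up charge at the transition state.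

The height remains. Both geometries and energies rest on a neural network potential named OrbMol v2. One convention applies here: the measure is gas-phase electronic energy, from the complex of both partners, save where noted. The step comes out with a 16.8 kcal/mol barrier. A single starting conformer stands behind the barrier. The potential aims to copy ωB97M-V in def2-TZVPD.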